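`[CH3:3][OH:9].N#Cc1ccc(C[CH:6]=[O:7])cc1>>[CH2:3]=[O:9].N#Cc1ccc(C[CH2:6][OH:7])cc1`

`[CH3:3][OH:9].CC(C)OC[CH:6]=[O:7]>>[CH2:3]=[O:9].CC(C)OC[CH2:6][OH:7]`

Read from left to right, both reactions drawn here are of one class: each is an uncatalysed transfer of two hydrogens from an alcohol to a carbonyl group.

The single change between the two structures lies in the aldehyde: the 4-cyanophenyl member carries a benzene ring with a cyano group para to its point of attachment, and the isopropoxy member carries in that place an ether oxygen bonded to a secondary carbon with two methyl groups. In each aldehyde this group is bonded to the methylene carbon, and that methylene carbon is bonded to the carbonyl carbon C6. The changed group stands one carbon away from C6, on an atom that neither gains nor loses a bond. The other reactant is methanol in both reactions, with H3 on C3 and H9 on O9. Two bonds form, H3-C6 and H9-O7, and two break, H3-C3 and O9-H9. C3-O9 rises to a double bond, and C6-O7 drops to a single bond. Methanol becomes formaldehyde. Each aldehyde becomes a primary alcohol, with the former H3 on C6 and the former H9 on O7; the product of the 4-cyanophenyl member keeps the ring and its cyano group, and that of the isopropoxy member keeps the ether oxygen and its isopropyl group.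

Gaps of 1.0 kcal/mol or less are left uncalled; a barrier means, for both members, the height above the separated molecules; both levels are asked on one set of geometries, optimised at B3LYP-D3(BJ)/def2-SVP; every barrier below is an electronic energy in the gas phase.

At B3LYP/def2-SVP the barrier is 25.2 kcal/mol for the 4-cyanophenyl member and 22.8 kcal/mol for the isopropoxy member; the gap is 2.4 kcal/mol, and the lower barrier is the isopropoxy member's.

The barriers at B3LYP-D3(BJ)/def2-SVP are 19.7 kcal/mol for the 4-cyanophenyl member and 19.5 kcal/mol for the isopropoxy member; with 0.2 kcal/mol between the two, the barriers are too close to call.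

The 4-cyanophenyl member's barrier moves by -5.5 kcal/mol from B3LYP/def2-SVP to B3LYP-D3(BJ)/def2-SVP, the isopropoxy member's by -3.3 kcal/mol; taken as the isopropoxy member's barrier less the 4-cyanophenyl member's, the gap is -2.4 kcal/mol at B3LYP/def2-SVP and -0.2 kcal/mol at B3LYP-D3(BJ)/def2-SVP, a move of 2.2 kcal/mol.

Across 250 counted pairs of 226 reactions in this class, a barrier's move has a median size of 5.2 kcal/mol, a gap's move one of 0.6 kcal/mol, and eight of ten gaps move by no more than 1.2 kcal/mol; of the 144 pairs whose gap is called at B3LYP/def2-SVP, the order is kept at B3LYP-D3(BJ)/def2-SVP by 111, turned round by none and too close to call for 33; the count holds this pair too.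

Turning to a further pair of the class, the gap at B3LYP-D3(BJ)/def2-SVP is estimated as the gap at B3LYP/def2-SVP, plus or minus 1.2 kcal/mol in eight cases of ten; a single barrier is another matter: its median move, 5.2 kcal/mol, is at least twice the gap's, 0.6 kcal/mol; none of these numbers says how accurate either level is.

This pair's own move of the gap, 2.2 kcal/mol, lies beyond the 1.2 kcal/mol of eight in ten; the order of the two is called at B3LYP/def2-SVP and too close to call at B3LYP-D3(BJ)/def2-SVP.

How often such an estimate holds was counted on some computed cases of the class; for further cases it may hold less often.

Outside that comparison, on the same geometries, the more reliable ωB97M-V/def2-TZVP gives barriers of 29.3 kcal/mol for the 4-cyanophenyl member and 28.4 kcal/mol for the isopropoxy member.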